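`COc1cccc([C:7]2=[C:9](C#N)[C@H:8]3O[C@@H:2]2[CH:6]=[CH:1]3)c1`

The bonds to name are C8-C9 and C2-C7, the two that have to break in this step: `COc1cccc([C:7]2=[C:9](C#N)[C@H:8]3O[C@@H:2]2[CH:6]=[CH:1]3)c1>>COc1cccc([C:7]#[C:9]C#N)c1.o1[cH:8][cH:1][cH:6][cH:2]1`. As drawn, from left to right, this step is a retro-Diels-Alder loss of an alkyne from a 7-oxanorbornadiene to a furan.

The reactant is one bicyclic molecule, `COc1cccc([C:7]2=[C:9](C#N)[C@@H:8]3[CH:1]=[CH:6][C@H:2]2O3)c1`. Its six-membered carbon ring runs C8, C9, C7, C2, C6, C1, and a single oxygen bridges C8 and C2, the two bridgehead carbons, each of which also bears one hydrogen. The ring holds two double bonds, C7-C9 and C1-C6. C7 bears a phenyl ring with a methoxy group meta to the point of attachment, and C9 bears a cyano group. C8-C9 ties a bridgehead to the cyano-bearing carbon, and C2-C7 ties the other bridgehead to the aryl-bearing carbon.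

On the right stand two separate molecules: the alkyne `COc1cccc([C:7]#[C:9]C#N)c1` and furan, `[cH:6]1[cH:1][cH:8]o[cH:2]1`. No pair of atoms that is unbonded on the left is bonded on the right, and the changes beyond the two breaks are changes of order among atoms joined on both sides. C7-C9 rises to a triple bond in the alkyne. C1-C6 drops to a single bond in the furan ring. C8-C1 rises to a double bond, and C6-C2 rises to a double bond as well.

In this class one molecule becomes two; a reaction energy here is the product side's energy less the reactant side's, taken between the separate, relaxed molecules of the two sides; everything here is at B3LYP-D3(BJ)/def2-SVP in the gas phase, the geometries and harmonic frequencies too; 298.15 K, every species an ideal gas at 1 atm. The correction of this step is -16.5 kcal/mol: its reaction energy is 14.4 kcal/mol in electronic energy and -2.1 kcal/mol in free energy. By itself the entropy term is -14.4 kcal/mol: each of the two products has translation and rotation of its own, where the one reactant had a single share; the rest of the correction, -2.1 kcal/mol, is zero-point energy and thermal enthalpy. Class aside, over 8,144 computed steps in which one molecule becomes two, none larger than 24 non-hydrogen atoms, the corrections centre on a median of -15.1 kcal/mol, with four in five between -17.1 kcal/mol and -13.3 kcal/mol; for a step whose class is not counted, that gives: electronic reaction energy less 15.1 kcal/mol, margin 2.0 kcal/mol. The margin is too narrow for some kinds of splitting, though, which take off about 18 kcal/mol. Within the class, over 242 counted steps, the correction has its median at -15.6 kcal/mol; -17.3 kcal/mol to -14.8 kcal/mol holds four of five; the step told here stands inside that range. The reaction energy in free energy of a further step of this class is estimated by its electronic reaction energy less 15.6 kcal/mol, the margin being 1.7 kcal/mol, that range's farthest reach from its median; what the margin covers is the correction's spread, not the error of a reaction energy. For this step the count of molecules alone leads to -0.7 kcal/mol, the calculation to -2.1 kcal/mol: a gap of 1.4 kcal/mol, inside the count's margin of 2.0 kcal/mol. By the class's median, 14.4 kcal/mol less 15.6 kcal/mol, the estimate for this step is -1.2 kcal/mol: a gap of 0.9 kcal/mol to the computed -2.1 kcal/mol, inside the class's margin of 1.7 kcal/mol; the nearer estimate is the class's. B3LYP-D3(BJ)/def2-SVP puts this step's electronic reaction energy too low: on the same geometries ωB97M-V/def2-TZVP gives +18.6 kcal/mol. In free energy that makes +2.1 kcal/mol, so the sign there depends on the level.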